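`c1c(cccc1)-n1c(N(C[CH:2]=[CH2:9])C(=O)c2ccc(cc2)Cl)[c:5]c(n1)-c1ccccc1`

The bonds at issue are C9-C5 and C9-C2, in `c1c(cccc1)-n1c(N(C[CH:2]=[CH2:9])C(=O)c2ccc(cc2)Cl)[c:5]c(n1)-c1ccccc1>>c1ccc(-n2nc(-c3ccccc3)[c:5]3c2N(C(c2ccc(Cl)cc2)=O)C[CH:2][CH2:9]3)cc1`. C9-C5 is the new bond, and C9-C2 falls to a single bond. What happens here is a closure of a six-membered ring by an aryl radical at an allyl group.

The radical carbon C5 carries no hydrogen and belongs to a five-membered ring with two adjacent nitrogens. One of its ring neighbours carries a phenyl group, and the other carries the amide nitrogen, which also holds a chlorobenzoyl group and the allyl group. C9 is the terminal methylene carbon of that allyl group, and C2 is its inner carbon. The atoms that link C5 to C9 in the reactant are the neighbouring ring carbon, the amide nitrogen, a methylene carbon and C2. In the product, C2 bears the unpaired electron.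

How far apart are C9 and C5 at the saddle, and how long is C9-C2 there? The reactant has a C9-C2 length of 1.32 Å in the path's first minimum. The transition state has C9-C5 measuring 2.37 Å at the saddle point and C9-C2 at 1.35 Å in the transition state. In the product, the computation yields C9-C5 at 1.50 Å at the product end of the path and C9-C2 at 1.50 Å at the path's end.

What remains is the energy: how high is the barrier, and where does the step come out? For the energies, gas-phase electronic energy is meant, counted from the starting minimum. Geometries and energies were computed with OrbMol v2 (a neural network potential). The computed step has a barrier of 3.0 kcal/mol. For the step as a whole, the computation shows a reaction energy of -43.8 kcal/mol from one end of the path to the other. One starting conformer underlies the barrier. The potential was fitted to ωB97M-V/def2-TZVPD.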